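Which bonds have to be made and broken in `N#C[c:3]1[cH:6][cH:4]o[cH:5]1.COC(=O)[C:7](CO)=[CH2:2]>>COC(=O)[C@:7]1(CO)[C@@H:5]2O[C@@H:4]([CH:6]=[C:3]2C#N)[CH2:2]1`? Two bonds form, C4-C2 and C5-C7. No bond breaks outright. Read the drawing atom by atom and you see the rest: C2-C7 drops to a single bond, C4-C6 drops to a single bond, C3-C5 drops to a single bond, and C6-C3 rises to a double bond. C3 carries the cyano group, C7 carries the ester group and a hydroxymethyl group, and C4 and C5 are the two carbons bonded to the ring oxygen. In the product that oxygen joins C4 and C5 as a bridge.

The step drawn here, read from left to right, is a Diels-Alder reaction.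

Where was the geometry found? The saddle point and the minima on both sides were optimised at B3LYP-D3(BJ)/def2-SVP, and every other level is a single point on those geometries. At the saddle point the reacting atoms form a ring of six atoms, and the arrangement is exo, with the methoxycarbonyl group as reference. How high is the barrier, then, and what number does each level put on it? And what of the reaction energy?

Before any number, fix the terms: the setting, unless another is named: electronic energy, B3LYP-D3(BJ)/def2-SVP, the gas phase, with a barrier measured from the separated molecules. For the level of the geometry, the calculation finds a barrier that comes to 17.4 kcal/mol above the separated molecules, in electronic energy at B3LYP-D3(BJ)/def2-SVP in the gas phase. The first single point returns a barrier that comes to 27.0 kcal/mol above the separated molecules, in electronic energy at B3LYP/6-31G(d)//B3LYP-D3(BJ)/def2-SVP in the gas phase. Now take a pair of levels that differ in basis set alone. Its first member yields a barrier that comes to 13.8 kcal/mol above the separated molecules, in electronic energy at PBE0-D3(BJ)/def2-SVP//B3LYP-D3(BJ)/def2-SVP in the gas phase. Its second member yields a barrier that comes to 17.0 kcal/mol above the separated molecules, in electronic energy at PBE0-D3(BJ)/def2-TZVP//B3LYP-D3(BJ)/def2-SVP in the gas phase. Two levels remain. One of them brings a barrier that comes to 23.3 kcal/mol above the separated molecules, in electronic energy at ωB97X-D/def2-TZVP//B3LYP-D3(BJ)/def2-SVP in the gas phase. The other brings a barrier that comes to 18.4 kcal/mol above the separated molecules, in electronic energy at M06-2X/6-311+G(d,p)//B3LYP-D3(BJ)/def2-SVP in the gas phase.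

Now the two ends of the step, in the same order of levels. The level of the geometry has a reaction energy of -11.0 kcal/mol between the separate, relaxed molecules of the two sides, in electronic energy at B3LYP-D3(BJ)/def2-SVP in the gas phase. Next stands a reaction energy of -2.0 kcal/mol between the separate, relaxed molecules of the two sides, in electronic energy at B3LYP/6-31G(d)//B3LYP-D3(BJ)/def2-SVP in the gas phase. The pair has a reaction energy of -19.9 kcal/mol between the separate, relaxed molecules of the two sides, in electronic energy at PBE0-D3(BJ)/def2-SVP//B3LYP-D3(BJ)/def2-SVP in the gas phase. Its partner has a reaction energy of -14.5 kcal/mol between the separate, relaxed molecules of the two sides, in electronic energy at PBE0-D3(BJ)/def2-TZVP//B3LYP-D3(BJ)/def2-SVP in the gas phase. Then comes a reaction energy of -10.4 kcal/mol between the separate, relaxed molecules of the two sides, in electronic energy at ωB97X-D/def2-TZVP//B3LYP-D3(BJ)/def2-SVP in the gas phase. The row closes with a reaction energy of -12.6 kcal/mol between the separate, relaxed molecules of the two sides, in electronic energy at M06-2X/6-311+G(d,p)//B3LYP-D3(BJ)/def2-SVP in the gas phase.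

What separates the barriers, level against level? Set each single point beside the level of the geometry, and keep to the order you have just followed. For the first one, going from B3LYP-D3(BJ)/def2-SVP to B3LYP/6-31G(d)//B3LYP-D3(BJ)/def2-SVP, in electronic energy in the gas phase, raises the barrier, counted from the separated molecules, by 9.6 kcal/mol. Turn to the pair: going from B3LYP-D3(BJ)/def2-SVP to PBE0-D3(BJ)/def2-SVP//B3LYP-D3(BJ)/def2-SVP, in electronic energy in the gas phase, lowers the barrier, counted from the separated molecules, by 3.6 kcal/mol. For its second member, going from B3LYP-D3(BJ)/def2-SVP to PBE0-D3(BJ)/def2-TZVP//B3LYP-D3(BJ)/def2-SVP, in electronic energy in the gas phase, moves the barrier, counted from the separated molecules, by 0.4 kcal/mol: the two values count as about the same. Finally, going from B3LYP-D3(BJ)/def2-SVP to ωB97X-D/def2-TZVP//B3LYP-D3(BJ)/def2-SVP, in electronic energy in the gas phase, raises the barrier, counted from the separated molecules, by 5.9 kcal/mol.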